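Two bonds have to form in `C[CH-:5]/[NH+:8]=[CH:7]/N.[CH4:6]>>C[CH:5]([NH:8][CH2:7]N)[CH3:6]`, C5-C6 and C7-H6, and one has to break, C6-H6. Hydrogen H6 leaves the methane carbon C6 and ends up on C7, and C6 ends up on C5. C7-N8 drops to a single bond. In the product, C5 carries two methyl groups and is joined to N8, and C7 is a methylene carbon between N8 and the amino nitrogen.

Which structure stands between these two sides? It is a saddle point at which the reacting atoms form a ring of five atoms: C5, C6, H6, C7 and N8. The saddle point and the minima on both sides were optimised at B3LYP-D3(BJ)/def2-SVP. Each other level here is a single point on those geometries.

How high does this saddle point stand at the level of its own geometry? What follows is electronic energy at B3LYP-D3(BJ)/def2-SVP in the gas phase wherever nothing else is named, with each barrier counted from the separated molecules. On these structures the calculation gives a barrier in electronic energy above the separated molecules at B3LYP-D3(BJ)/def2-SVP in the gas phase that comes to 37.1 kcal/mol.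

What does a single point on the same structures give at another level? The first of the two in hand yields a barrier in electronic energy above the separated molecules at M06-2X/def2-TZVP//B3LYP-D3(BJ)/def2-SVP in the gas phase that comes to 40.4 kcal/mol. How far does that figure stand from the one at the geometry's own level? In electronic energy in the gas phase, the change from B3LYP-D3(BJ)/def2-SVP to M06-2X/def2-TZVP//B3LYP-D3(BJ)/def2-SVP raises the barrier, counted from the separated molecules, by 3.3 kcal/mol.

And at the remaining level, with every atom of the ring left exactly where the optimisation placed it? A single point there produces a barrier in electronic energy above the separated molecules at ωB97M-V/def2-TZVP//B3LYP-D3(BJ)/def2-SVP in the gas phase that comes to 39.0 kcal/mol. What is the distance from the figure at the geometry's own level this time? In electronic energy in the gas phase, the change from B3LYP-D3(BJ)/def2-SVP to ωB97M-V/def2-TZVP//B3LYP-D3(BJ)/def2-SVP raises the barrier, counted from the separated molecules, by 1.9 kcal/mol.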